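What happens in this step, `c1(c2cc(c[n:9]c2oc1C(C)C)SCCC)C(OCC)=O.C[CH2:5][Br:2]>>C[CH2:5][n+:9]1cc(cc2c1oc(C(C)C)c2C(OCC)=O)SCCC.[Br-:2]`, and how close did a forecast from the structures alone come?

The forecaster pictured the lone pair on N9 attacking C5 from the back and expelling bromide. As drawn, the step is a substitution of halide by a pyridine-type ring nitrogen.

Now read the drawing. The substrate has a six-membered ring fused to a five-membered ring that holds the oxygen. It carries a propylthio group, an ester group and an isopropyl group. Its ring nitrogen is N9, and the bromoethane offers C5 bonded to Br2. N9-C5 forms and C5-Br2 breaks, so two neutral reactants give a cation and a bromide anion.

The forecaster reasoned that only the attraction between the two developing ions would stabilise the separating charge. It reasoned that N9 would be a fairly poor nucleophile, since the furan oxygen and the ester group would pull electron density from its lone pair. The forecaster expected the methyl group next to C5 to add a small cost. The forecaster reasoned that joining two molecules into one would add a free-energy cost for lost translation and rotation on top of the electronic barrier. The forecaster argued that the ions could attract each other only after substantial charge transfer. It expected a heavily stretched C5-Br2 bond at the transition state, and that N9-C5 would be fairly short.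

Now the calculation. The source of structures and energies is a neural network potential, OrbMol v2. Gas-phase free energy (1 atm, 298 K, Grimme's treatment of low modes) is meant, counted from the separated molecules, except where stated. The step comes out with a 45.3 kcal/mol barrier. The blind forecast of 38.0 kcal/mol for the barrier turned out 7.3 kcal/mol too low. The barrier rests on a single initial conformer.

How far have the two bonds changed? Charges and Wiberg bond orders are those of GFN2-xTB. The saddle point carries an N9-C5 bond order of 0.36 at the transition state and a C5-Br2 bond order of 0.50.

Bond lengths come next. For the bond that breaks, the optimised structures give C5-Br2 of length 1.95 Å at the reactant end and a C5-Br2 distance of 2.57 Å in the transition structure. The guess of 2.52 Å for C5-Br2 lay 0.05 Å too short.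

Now the bond that forms. The computed structures come with N9-C5 measuring 1.49 Å at the product end and an N9-C5 distance of 1.94 Å at the saddle. The forecast of 2.02 Å for N9-C5 lay 0.08 Å too long. The potential imitates ωB97M-V in def2-TZVPD.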